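The diene `C/[CH:3]=[CH:6]/[CH:1]=[CH:2]/C` carries a methyl group on each of its end atoms, C3 and C2, and one hydrogen on each of its inner atoms, C6 and C1. Its partner `C=C[CH:7]=[O:9]` brings a carbonyl group, C7 doubly bonded to O9, and C7 also bears a vinyl group and a hydrogen. Each methyl group stands directly on a reacting atom, and the vinyl group stands on the reacting atom C7. The vinyl group takes no part in the bond changes: its double bond is drawn alike on both sides of the reaction.

Which bonds change? The reaction is `C/[CH:3]=[CH:6]/[CH:1]=[CH:2]/C.C=C[CH:7]=[O:9]>>C=C[C@H:7]1[C@H:3](C)[CH:6]=[CH:1][C@H:2](C)[O:9]1`. Two bonds form, C3-C7 and C2-O9, and they close a ring of six atoms: four carbons from the diene, then one carbon and the oxygen from the carbonyl group. C6-C1 rises to a double bond, while C3-C6, C1-C2 and C7-O9 drop to single bonds. In the ring as drawn, the methyl-bearing C2 stands beside O9, and the methyl-bearing C3 stands beside C7 with its vinyl group.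

Where is the fork? The two paths make and break the very same bonds. They go by two names, exo and endo, and they end in two products: `C=C[C@@H:7]1[O:9][C@@H:2](C)[CH:1]=[CH:6][C@H:3]1C` on the exo path and `C=C[C@H:7]1[O:9][C@@H:2](C)[CH:1]=[CH:6][C@H:3]1C` on the endo path. These two structures differ in the configuration at C7 alone, the carbon that holds the vinyl group.

What could separate two paths with identical bond changes? From the structures, the vinyl group on C7 would be the thing to look at. The forecaster reasoned that on the endo path this group would make a favourable contact with the diene framework. It reasoned that the exo approach would give up that contact and gain little relief in return. The methyl groups on C2 and C3 should impose only a weak penalty on the endo arrangement at the transition state. The forecaster expected that the endo transition state would lie below the exo one in electronic energy. The forecaster guessed a figure for the gap as well.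

Energies are given in electronic energy at ωB97M-V/def2-TZVP//B3LYP-D3(BJ)/def2-SVP in the gas phase, unless something else is named, and a barrier is counted from the separated molecules. On the order of the two paths, the blind forecast that the endo path would have the lower barrier holds: the barrier in electronic energy above the separated molecules at ωB97M-V/def2-TZVP//B3LYP-D3(BJ)/def2-SVP in the gas phase on the exo path, 25.4 kcal/mol, is higher than that on the endo path, 24.1 kcal/mol. The blind forecast of 1.2 kcal/mol for the gap by which the endo path would lie below the other, both barriers taken in electronic energy above the separated molecules at ωB97M-V/def2-TZVP//B3LYP-D3(BJ)/def2-SVP in the gas phase, came out 0.1 kcal/mol too small, which counts as a hit.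

The two saddle points come next. On both paths the reacting atoms form a ring of six atoms. By bond order is meant the Wiberg bond order in the IAO basis, at B3LYP-D3(BJ)/def2-SVP. The exo structure shows 2.14 Å for C3-C7 and 1.92 Å for C2-O9 at the exo transition state. C3-C7 and C2-O9 are about equally far along at the exo transition state. On the other path, the optimised structure has 2.10 Å for C3-C7 and 1.94 Å for C2-O9 at the endo transition state. C3-C7 and C2-O9 are about equally far along at the endo transition state. As to the place of each saddle point on its path, the transition state is central in both paths.

Now the two structures side by side. C3-C7 at the exo transition state, 2.14 Å, is longer than that bond at the endo transition state, 2.10 Å. For the other measures, the two paths are about the same in the C2-O9 distance, the share of its change in bond order that C3-C7 has made and the share of its change in bond order that C2-O9 has made, all at the transition state.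

With the geometries in hand, the energies of the two paths can be weighed. The endo path is favoured over the exo path, of the paths computed. In the calculation, the barrier in electronic energy above the separated molecules at ωB97M-V/def2-TZVP//B3LYP-D3(BJ)/def2-SVP in the gas phase of the endo path lies 1.3 kcal/mol below that of the exo path.

What of the two products, which carry opposite configurations at C7? The reaction energy in electronic energy between the separate, relaxed molecules of the two sides at ωB97M-V/def2-TZVP//B3LYP-D3(BJ)/def2-SVP in the gas phase on the exo path, -22.9 kcal/mol, is higher than that on the endo path, -24.3 kcal/mol.

A last look goes to the pair of barriers. The barrier in electronic energy above the separated molecules at B3LYP-D3(BJ)/def2-SVP in the gas phase on the exo path, 20.2 kcal/mol, and that on the endo path, 19.3 kcal/mol, are about the same.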